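The bonds to be made and broken are named by the atom labels of the reaction `[H]/[N:1]=[NH+:9]\[CH-:8]C.C[CH2:7]O>>C[CH:8]([NH:9][NH2:1])[CH:7](C)O`. The steps classed with this one are steps that start from two molecules, taken from a public data set and computed anew; they share one pattern of bonds with it: a carbon-carbon bond forms, a hydrogen-nitrogen bond forms, a carbon-hydrogen bond breaks and a nitrogen-nitrogen double bond becomes a single bond. For the class it counts which bonds change and which of them share an atom, nothing else in the molecules; no member has more than 9 non-hydrogen atoms.

The reactant `[H]/[N:1]=[NH+:9]\[CH-:8]C` is an open chain of N1, N9 and C8 that ends in a methyl group on C8. N1 bears one hydrogen and is double-bonded to N9. N9 bears one hydrogen and the formal positive charge. C8, singly bonded to N9, bears one hydrogen and the formal negative charge. These two formal charges stand on neighbouring atoms and cancel, so the molecule is neutral overall. The reactant `C[CH2:7]O` is ethanol, and its reacting carbon C7 bears a methyl group, the hydroxyl group, the hydrogen H7 and one further hydrogen. C7-C8 forms between the carbon with the formal negative charge and the carbon that bears the hydroxyl group, and this new bond joins the two molecules into one. C7-H7 breaks at that same carbon, and N1-H7 forms at the terminal nitrogen. The product `C[CH:8]([NH:9][NH2:1])[CH:7](C)O` carries formal charges on none of its atoms. In it C8 bears C7 as a new neighbour, C7 bears C8 in place of H7, and N1 bears two hydrogens and a single bond to N9.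

Measured from the separated molecules, the two barriers share one level, B3LYP-D3(BJ)/def2-SVP, which also gave geometries and harmonic frequencies; each gas counts as ideal, 1 atm, 298.15 K; in this class two molecules meet at the saddle point. The Gibbs free energy of activation is the electronic barrier plus the changes in zero-point energy and thermal enthalpy, plus the entropy term, which is minus the temperature times the change in entropy. A correction of +10.2 kcal/mol leads from this step's barrier of 34.0 kcal/mol in electronic energy to 44.2 kcal/mol in free energy. Two molecules become one unit at the saddle point, so free motion turns into vibration: the entropy term alone comes to +12.1 kcal/mol. Over 36 counted steps of the class: a median correction of +9.2 kcal/mol, +8.4 kcal/mol to +10.7 kcal/mol for four in five; this step's correction lies inside that range. A margin of 1.5 kcal/mol around the electronic barrier plus 9.2 kcal/mol took in at least four in five of these steps: keep it for a further step. On this step the rule predicts 43.2 kcal/mol, the calculation finds 44.2 kcal/mol, 1.0 kcal/mol away, inside the margin.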